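Read the groups off the drawing, `COC(=O)[CH:8]=[N+:5]=[N-:6].CC(C)N(C)[C:9]#[N:1]>>COC(=O)[C@H:8]1[N:5]=[N:6][N:1]=[C:9]1N(C)C(C)C`: C8 carries an ester group and one hydrogen, and C9 carries a nitrogen bearing a methyl and an isopropyl group. N5 stands between C8 and N6, with a formal positive charge on N5 and a formal negative charge on N6. N1 is the end of the cyano group and carries no substituent.

The step drawn here, read from left to right, is a 1,3-dipolar cycloaddition of a diazo compound to a cyano group.

Partner A is `COC(=O)[CH:8]=[N+:5]=[N-:6]`, which bears N5, N6 and C8, and partner B is `CC(C)N(C)[C:9]#[N:1]`, which bears N1 and C9.

What has to change? Two bonds form, C8-C9 and N6-N1, and the product ring has five atoms: C8, N5, N6, N1 and C9. C8-N5 is double in partner A and single in the product. C9-N1 is triple in partner B and double in the product. That leaves several questions open. How far have the new bonds come at the saddle point? Which partner gives up charge? What does it cost to bend each molecule into shape, and how high is the climb?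

Start with the geometry. At the transition state the reacting atoms form a ring of five atoms, and the ester carbonyl group is s-trans: its oxygen lies on the side of its bond to C8 away from the double bond C8-N5. The optimised saddle point has C8-C9 at 2.07 Å and N6-N1 at 2.13 Å at the transition state. The finished ring has C8-C9 measuring 1.51 Å at the product end of the path and N6-N1 measuring 1.39 Å.

How far has the bonding itself moved? Here the charges are IAO charges and the bond orders are of Wiberg's kind, in the IAO basis, at B3LYP-D3(BJ)/def2-SVP. The saddle point carries a C8-C9 bond order of 0.40 at the transition state and an N6-N1 bond order of 0.34. C8-C9 has covered 42% of the way to its product bond order, and N6-N1 has covered 30% of the way to its product bond order. On average the two forming bonds stand at 36% of their change in bond order, and the transition state is early.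

Does the path stop anywhere between its two ends? The path has a single stage, with a synchronicity of 0.84 at the transition state.

In which direction does charge travel? Partner A has given up 0.12 e of charge at the transition state, and partner B has taken up 0.12 e of charge at the transition state. On the orbital side, the gap from the HOMO of partner B to the LUMO of partner A at B3LYP-D3(BJ)/def2-SVP, 4.5 eV, is smaller than the gap from the HOMO of partner A to the LUMO of partner B at B3LYP-D3(BJ)/def2-SVP, 7.7 eV.

Now the energies. The setting, unless another is named: free energy (harmonic, 1 M), ωB97M-V/def2-TZVP//B3LYP-D3(BJ)/def2-SVP, the gas phase, with a barrier measured from the complex of the two partners. What does the bending cost each molecule? The electronic distortion energy of partner B at B3LYP-D3(BJ)/def2-SVP in the gas phase, 15.6 kcal/mol, is smaller than that of partner A, 26.6 kcal/mol. Against that cost stands an electronic interaction energy of -21.4 kcal/mol between the two distorted partners at the transition state at B3LYP-D3(BJ)/def2-SVP in the gas phase.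

How high is the climb from the complex? The calculation gives a 35.8 kcal/mol barrier above the complex of the two partners, in free energy (harmonic, 1 M) at ωB97M-V/def2-TZVP//B3LYP-D3(BJ)/def2-SVP in the gas phase.

And where does the step end? The path closes with a reaction energy of -3.2 kcal/mol between the minima at the two ends of the path, in free energy (harmonic, 1 M) at ωB97M-V/def2-TZVP//B3LYP-D3(BJ)/def2-SVP in the gas phase.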